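What happens when `ClC1=CCC=C1` meets `O=C/C=C/Cl`, and which way do they join?

Of the four ways these two molecules can join, does one stand clear of the others in its barrier? Let us begin with what the drawings tell us and come to the energies step by step.

Look at `Cl[C:9]1=[CH:2]C[CH:7]=[CH:6]1`. It is a ring of five carbons holding the diene: the double bonds C2-C9 and C6-C7 are linked through C9-C6, chlorine sits on C9, and the two ends of the diene are C2 and C7. Now look at `O=C/[CH:4]=[CH:3]/Cl`. Its double bond is C3-C4, with the aldehyde group on C4 and chlorine on C3.

The fork lies in which end meets which. On the para paths, C2-C3 forms and C7-C4 forms. On the meta paths, C2-C4 forms and C7-C3 forms. In every case two bonds form, C9-C6 rises to a double bond, and the old double bonds of the two partners each drop to a single bond. Each pairing then goes by two names, exo and endo, with the same bonds. That gives four products: exo para `O=C[C@H]1[C@H](Cl)[C@H]2C[C@@H]1C=C2Cl`, endo para `O=C[C@H]1[C@H](Cl)[C@@H]2C[C@H]1C=C2Cl`, exo meta `O=C[C@@H]1[C@@H](Cl)[C@H]2C=C(Cl)[C@@H]1C2` and endo meta `O=C[C@H]1[C@H](Cl)[C@H]2C=C(Cl)[C@@H]1C2`. At each transition state the reacting atoms form a ring of six atoms.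

Two questions are open for each path. How far have the new bonds come at its transition state, and what barrier does it have? One word on the measures: charges are IAO charges and bond orders are Wiberg bond orders in the IAO basis, at B3LYP-D3(BJ)/def2-SVP. For the energies, what follows is electronic energy at ωB97M-V/def2-TZVP on geometries from B3LYP-D3(BJ)/def2-SVP in the gas phase wherever nothing else is named, with each barrier counted from the separated molecules.

Take the exo para path. In the calculation, the two forming bonds have made 37% of their change in bond order on average at the transition state of the exo para path, and C2-C3 is further along than C7-C4 at the transition state of the exo para path. This route has a barrier on the exo para path of 14.8 kcal/mol in electronic energy above the separated molecules at ωB97M-V/def2-TZVP//B3LYP-D3(BJ)/def2-SVP in the gas phase.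

Next comes the endo para path, which makes the same two bonds. At the transition state of the endo para path, C2-C3 is further along than C7-C4, and the two forming bonds have made 36% of their change in bond order on average at the transition state of the endo para path. This route has a barrier on the endo para path of 13.2 kcal/mol in electronic energy above the separated molecules at ωB97M-V/def2-TZVP//B3LYP-D3(BJ)/def2-SVP in the gas phase.

Now turn to the other pairing, starting with exo meta. Here the two forming bonds have made 37% of their change in bond order on average at the transition state of the exo meta path. This route has a barrier on the exo meta path of 14.8 kcal/mol in electronic energy above the separated molecules at ωB97M-V/def2-TZVP//B3LYP-D3(BJ)/def2-SVP in the gas phase.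

Last comes endo meta. At the transition state of the endo meta path, C7-C3 is further along than C2-C4, and the two forming bonds have made 37% of their change in bond order on average at the transition state of the endo meta path. This route has a barrier on the endo meta path of 14.2 kcal/mol in electronic energy above the separated molecules at ωB97M-V/def2-TZVP//B3LYP-D3(BJ)/def2-SVP in the gas phase.

Now we can return to the opening question and set the paths side by side. The barrier in electronic energy above the separated molecules at ωB97M-V/def2-TZVP//B3LYP-D3(BJ)/def2-SVP in the gas phase of the endo meta path and that of the endo para path lie 1.0 kcal/mol apart, which counts as about the same. The endo para path and the endo meta path lie too close to name a winner. For the para pair, going from the endo para path to the exo para path raises the barrier in electronic energy above the separated molecules at ωB97M-V/def2-TZVP//B3LYP-D3(BJ)/def2-SVP in the gas phase by 1.6 kcal/mol, from 13.2 kcal/mol to 14.8 kcal/mol. For the meta pair, the barrier in electronic energy above the separated molecules at ωB97M-V/def2-TZVP//B3LYP-D3(BJ)/def2-SVP in the gas phase on the endo meta path, 14.2 kcal/mol, and that on the exo meta path, 14.8 kcal/mol, are about the same.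

What sets the transition states apart? Start with their place along the way: the transition state is early in all four paths. How evenly do the two new bonds grow on each path? In rising order of the synchronicity at the transition state: the endo para path, 0.62, and the endo meta path, 0.66, about the same; the exo para path, 0.72; the exo meta path, 0.82.

And what of the products, once relaxed? In rising order of the reaction energy in electronic energy between the separate, relaxed molecules of the two sides at ωB97M-V/def2-TZVP//B3LYP-D3(BJ)/def2-SVP in the gas phase: the endo meta path, -31.0 kcal/mol, and the exo meta path, -31.0 kcal/mol, and the endo para path, -30.5 kcal/mol, and the exo para path, -30.4 kcal/mol, about the same.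

Finally, look at the two endo paths on the functional used for the geometries. The endo para path comes to a barrier on the endo para path of 6.5 kcal/mol in electronic energy above the separated molecules at B3LYP-D3(BJ)/def2-SVP in the gas phase. The endo meta path comes to a barrier on the endo meta path of 7.7 kcal/mol in electronic energy above the separated molecules at B3LYP-D3(BJ)/def2-SVP in the gas phase.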